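`[CoH:1]<-1(<-[P:3](C)(C)C)(<-[C-]#[O+])(<-[C-:4]#[O+])<-[CH2:6]=[CH:5]1[C@@]1([C@@]2(C(=O)OC1)C(C=C(c1ccccc1)O2)=O)C`

The organic partner is a spirocyclic lactone joined to a furanone that carries a phenyl group; a quaternary carbon of the lactone ring bears a methyl group and the vinyl group C5-C6, which is held side-on by cobalt Co1, the centre that also carries the hydride H1.

`[CoH:1]<-1(<-[P:3](C)(C)C)(<-[C-]#[O+])(<-[C-:4]#[O+])<-[CH2:6]=[CH:5]1[C@@]1([C@@]2(C(=O)OC1)C(C=C(c1ccccc1)O2)=O)C>>[Co:1](<-[P:3](C)(C)C)(<-[C-]#[O+])([CH2:6][CH2:5][C@@]1([C@]2(C(C=C(O2)c2ccccc2)=O)C(=O)OC1)C)<-[C-:4]#[O+]`

In the starting complex Co1 holds trimethylphosphine and two carbon monoxide ligands. What happens here is a hydride shift from cobalt to the inner carbon of a bound alkene. C5-H1 forms while Co1-H1 and Co1-C5 turn into an agostic contact. This is one step of the cycle, from a complex treated as formed. The drawing leaves it out, but at the end H1 and C5 are still held by Co1, an agostic contact. Behind coordinates and energies stands OrbMol v2 (a neural network potential); OrbMol v2 aims to copy ωB97M-V/def2-TZVPD, and a small network taught at this level on similar steps corrected both geometries and energies. The complex was taken as a singlet throughout.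

The forecaster saw the drawing, the kind of step, the method and a note on the starting form, but no number. The forecaster read the metal as saturated, with H1 opposite P3 and the alkene already aligned with the metal-hydrogen bond, and reasoned that little reorganisation stood in the way of a compact migration to C5. It judged that the strong donor opposite H1 made the hydride more electron-rich and more mobile, while the carbonyls drew density from the metal and kept the alkene somewhat electrophilic. It also reasoned that the crowded quaternary carbon beside C5 weakened the metal's hold on that alkene end, and that moving the metal onto the unhindered C6 relieved strain, which led it to expect a low barrier. For the product it reasoned that the lost donor site was partly made good by the new carbon-hydrogen bond leaning back toward the metal, and it expected a modestly downhill step. From an easy, mildly exothermic step it inferred a fairly early saddle, with Co1-H1 stretched only slightly and C5-H1 still long.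

At the start the alkene is already lined up with the bond from Co1 to H1. On Co1, P3 starts opposite H1, and at the end it still stands opposite H1. Barriers are counted from the starting minimum, as gas-phase electronic energy. The calculation yields an activation barrier of 1.1 kcal/mol and 3.2 kcal/mol for the reverse step. The barrier belongs to a single starting conformer. Counted from the start, the final form is 2.1 kcal/mol lower. The guess for the barrier, 7.0 kcal/mol, lay 5.9 kcal/mol too high, and the guess for the end minus the start, -5.0 kcal/mol, was 2.9 kcal/mol too low. In one direction, forward or back, the barrier lies near the error of the method. Electronic energies contain no zero-point energy, and a hydrogen moves in this step.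

Co1-H1 is 1.47 Å in the starting form, 1.48 Å at the top of the barrier and 1.63 Å in the final form. C5-H1 goes from 1.65 Å at the top of the barrier to 1.23 Å in the final form. The guess of 1.75 Å for C5-H1 at the transition state was 0.10 Å too long, and the guess of 1.55 Å for Co1-H1 at the transition state lay 0.07 Å too long. Co1-C5 goes from 2.18 Å in the starting form to 2.13 Å at the top of the barrier and to 2.15 Å in the final form. At the top of the barrier Co1-C6 is 2.07 Å, in the final form 1.97 Å. C5-C6 stands at 1.40 Å at the top of the barrier, against 1.37 Å in the starting form and 1.47 Å in the final form. Co1-P3 goes from 2.18 Å through 2.16 Å at the top of the barrier to 2.13 Å. Forms with the ligands rearranged were not computed, and no other reactive group of the molecule was tried. Which carbon ends on cobalt was set by the drawing and not found by the calculation.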